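The bonds to be made and broken stand in the drawn reaction, `C[CH:3]=[CH2:8].C=C(C)[CH:7](C)[CH3:6]>>C[CH2:3][CH3:8].C=C(C)[C:7](C)=[CH2:6]`: C3-H7 and C8-H6 form, while C7-H7 and C6-H6 break. The hydrogens H7 and H6 leave the neighbouring carbons C7 and C6 of `C=C(C)[CH:7](C)[CH3:6]` and end up on the two carbons of the double bond of `[CH2:8]=[CH:3]C`. C3-C8 drops to a single bond, which leaves `C[CH2:3][CH3:8]`, and C7-C6 rises to a double bond, which leaves `C=C(C)[C:7](=[CH2:6])C`. At the saddle point the reacting atoms form a ring of six atoms, running C3, H7, C7, C6, H6, C8 and back to C3. This saddle point and the minima on both sides were optimised at B3LYP-D3(BJ)/def2-SVP in the gas phase, and each other level named below is a single point on those geometries.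

How high does this saddle point stand above the separated molecules? How far does that figure differ from one level to the next, and what happens to the reaction energy across the same levels? A convention comes in here: energies are given in electronic energy at B3LYP-D3(BJ)/def2-SVP in the gas phase, unless something else is named, and a barrier is counted from the separated molecules.

Three other levels are at hand, and the shifts come ahead of the barriers. One of the three keeps the basis set of the geometry's own level. In electronic energy in the gas phase, the change from B3LYP-D3(BJ)/def2-SVP to B3LYP/def2-SVP//B3LYP-D3(BJ)/def2-SVP raises the barrier, counted from the separated molecules, by 7.2 kcal/mol. The remaining two carry another functional and another basis set. Of these, the next case is this: in electronic energy in the gas phase, the change from B3LYP-D3(BJ)/def2-SVP to M06-2X/def2-TZVP//B3LYP-D3(BJ)/def2-SVP raises the barrier, counted from the separated molecules, by 9.1 kcal/mol. The sequence closes with the remaining level: in electronic energy in the gas phase, the change from B3LYP-D3(BJ)/def2-SVP to ωB97M-V/def2-TZVP//B3LYP-D3(BJ)/def2-SVP raises the barrier, counted from the separated molecules, by 10.4 kcal/mol.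

What, then, are the barriers themselves? For the level of the optimisation, the calculation has a barrier of 38.4 kcal/mol in electronic energy above the separated molecules at B3LYP-D3(BJ)/def2-SVP in the gas phase. The single point that comes next gives a barrier of 45.6 kcal/mol in electronic energy above the separated molecules at B3LYP/def2-SVP//B3LYP-D3(BJ)/def2-SVP in the gas phase. The sequence continues with a barrier of 47.6 kcal/mol in electronic energy above the separated molecules at M06-2X/def2-TZVP//B3LYP-D3(BJ)/def2-SVP in the gas phase. It closes with a barrier of 48.8 kcal/mol in electronic energy above the separated molecules at ωB97M-V/def2-TZVP//B3LYP-D3(BJ)/def2-SVP in the gas phase.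

What lies between the two sides of the reaction? Taken in the same order of levels, the optimisation's own level yields a reaction energy in electronic energy between the separate, relaxed molecules of the two sides at B3LYP-D3(BJ)/def2-SVP in the gas phase that comes to -6.2 kcal/mol. The next single point yields a reaction energy in electronic energy between the separate, relaxed molecules of the two sides at B3LYP/def2-SVP//B3LYP-D3(BJ)/def2-SVP in the gas phase that comes to -6.5 kcal/mol. Then comes a reaction energy in electronic energy between the separate, relaxed molecules of the two sides at M06-2X/def2-TZVP//B3LYP-D3(BJ)/def2-SVP in the gas phase that comes to -5.2 kcal/mol. The sequence ends with a reaction energy in electronic energy between the separate, relaxed molecules of the two sides at ωB97M-V/def2-TZVP//B3LYP-D3(BJ)/def2-SVP in the gas phase that comes to -4.6 kcal/mol.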